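`COc1cccc([N+:9]([BH3-:8])=[C:4](C)C)c1`

Start at the carbon, the way a synthetic chemist reads a drawing: C4 carries two methyl groups and is double-bonded to N9. Besides C4, N9 holds an aryl ring and the boron atom B8, and it bears a formal positive charge. The aryl ring has a methoxy group meta to N9. B8 holds three hydrogens, H8 among them, and bears a formal negative charge. The reaction as drawn is `COc1cccc([N+:9]([BH3-:8])=[C:4](C)C)c1>>COc1cccc([N:9]([BH2:8])[CH:4](C)C)c1`.

The starting molecule is the imine of acetone and meta-methoxyaniline with a borane attached at the imine nitrogen, one species with boron and nitrogen already bonded. In the one step drawn, H8 moves from boron to carbon: the B8-H8 bond breaks and the H8-C4 bond forms. In the same step, C4-N9 drops to a single bond. The product is a neutral aminoborane, in which C4 now bears the former H8 beside its methyl groups, which makes it the central carbon of an isopropyl group on N9. B8 now bears two hydrogens and no formal charge, and N9 has lost its formal charge as well.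

For this reaction's class there is a card (the numbers of one class's reactions, counted together), made from 57 reactions that we computed ourselves; as drawn, each is a hydride shift from boron to carbon in the Lewis adduct of a borane and an imine; without exception they start from the adduct of borane, dimethylborane, or another borane with a hydrogen on boron, and the N-methylimine of cyclobutanone, an imine of formaldehyde, an imine of acetone, or an N-methyl ketimine with two identical carbon groups on the imine carbon, and have their barrier counted from that adduct, not from the free reactants. At ωB97M-V/def2-TZVP//B3LYP-D3(BJ)/def2-SVP in the gas phase, all energies are electronic; a barrier counts from the minimum at the reactant end of the path. With 25.1 kcal/mol as their median, eight of ten of the card's barriers fall between 20.9 kcal/mol and 28.8 kcal/mol. The card's test on itself: each member is left out in turn and given the median of the others; the mean absolute error is 2.6 kcal/mol, and 49% of the estimates lie within two kcal/mol. For this reaction the estimate, the median of the other members, is 25.0 kcal/mol. For this reaction the calculation gives a barrier of 25.5 kcal/mol. Of the card's barriers eight in ten fill a range, and this one lies inside it. The estimate stands 0.5 kcal/mol too low, which is smaller than the 2.6 kcal/mol that the card errs by on the mean. At the saddle point, eight of ten of the card's reactions show H8-C4 at 1.88 Å to 1.99 Å; estimate 1.92 Å, calculation 1.94 Å; eight of ten of the card's reactions show B8-H8 at 1.25 Å to 1.27 Å; estimate 1.26 Å, calculation 1.26 Å.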